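In `CC(=O)c1cccc(-[n:8]2[n:5][c:9](C)[o:6][c:1]2=O)c1>>CC(=O)c1cccc([N-:8][N+:5]#[C:9]C)c1.O=[C:1]=[O:6]`, the bonds that have to break are C9-O6 and N8-C1, and the bonds to be remade with a new bond order are C9-N5 and C1-O6. The step drawn here, read from left to right, is a loss of carbon dioxide from a 1,3,4-oxadiazol-2(3H)-one to a nitrile imine.

The reactant `CC(=O)c1cccc(-[n:8]2[n:5][c:9](C)[o:6][c:1]2=O)c1` contains a five-membered ring whose atoms, read around it, are N8, N5, C9, O6 and C1. N8 is the ring nitrogen that carries the aryl group, a benzene ring with an acetyl group meta to the point of attachment. Neither the acetyl group nor any atom of the benzene ring carries a label. N5 is the second ring nitrogen; it has no substituent and is drawn with a double bond to C9. C9 bears a methyl group and is joined to the ring oxygen O6. C1 lies between O6 and N8 and bears the exocyclic carbonyl oxygen.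

Breaking C9-O6 and N8-C1 divides the ring into two pieces: C1 with O6 and the carbonyl oxygen, and the chain of N8, N5 and C9. In carbon dioxide, `O=[C:1]=[O:6]`, C1-O6 rises to a double bond, and C1 now bears two doubly bound oxygen atoms. In the open chain `CC(=O)c1cccc([N-:8][N+:5]#[C:9]C)c1`, C9-N5 rises to a triple bond. C9 keeps its methyl group, N5 bears a formal positive charge, and N8, still joined to N5 and to the aryl group, bears a formal negative charge.

The geometries come from B3LYP-D3(BJ)/def2-SVP; the barriers, electronic energies in the gas phase, count from the reactant at its lowest located minimum. +5.4 kcal/mol: by so much this step's barrier moves from B3LYP-D3(BJ)/def2-SVP, 53.6 kcal/mol, to ωB97M-V/def2-TZVP, 59.0 kcal/mol. The 54 steps of its class computed alike show +5.6 kcal/mol in the median for that change, eight of ten between +5.1 kcal/mol and +6.7 kcal/mol: this step lies inside that span. Add the class's median to a barrier at B3LYP-D3(BJ)/def2-SVP: in eight of ten or more of these steps the sum lay within 1.1 kcal/mol of the barrier at ωB97M-V/def2-TZVP; on a next step of the class allow for as much. For this step the sum is 59.2 kcal/mol and the barrier at ωB97M-V/def2-TZVP 59.0 kcal/mol: 0.2 kcal/mol apart, within the allowance; with nothing added the two barriers lie 5.4 kcal/mol apart; this step is itself among the 54 steps counted.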